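The reacting carbons of the two partners can be sorted at a glance. In `CC[CH:2]=[C:7]=O` the terminal carbon C2 bears an ethyl group and one hydrogen, and it is doubly bonded to the central carbon C7, which bears only the oxygen. In `O=[C:8]=[CH:1]F` the terminal carbon C1 bears a fluorine and one hydrogen, and its double bond runs to the central carbon C8, which likewise bears only the oxygen. Each partner thus brings one substituted end and one carbonyl carbon.

The step drawn here, read from left to right, is a [2+2] cycloaddition of two ketenes to a cyclobutane-1,3-dione.

The drawn product, `CC[C@H:2]1[C:7](=O)[C@H:1](F)[C:8]1=O`, is a four-membered ring with two carbonyl groups across from each other, one ethyl group and one fluorine. C2-C8 forms and C7-C1 forms, two new bonds in the same step. Each joins a substituted end to the carbonyl carbon of the other partner. C2-C7 drops to a single bond, and C1-C8 drops to a single bond.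

What would the structures alone lead one to expect? The forecaster reasoned that the terminal carbon of a ketene would be electron rich and its central carbon electron poor. From the structures one would expect the ethyl group on C2 to push density onto that carbon and to make it the better nucleophile of the two terminal carbons. The forecaster argued that the fluorine on C1 would draw density away and leave C8 the more electrophilic central carbon. The natural first contact should then be C2 reaching toward C8. The forecaster expected C7-C1 to close only after that contact, since it would pair the less electrophilic central carbon with the less nucleophilic terminal carbon. The forecaster pictured one continuous descent with no intermediate. The forecaster reasoned that forming two bonds against rigid cumulated partners would cost orientation. That cost should set the height of the barrier above the complex. With the first bond developed and the second still long, the transition state should be central, midway between the reactants and the ring.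

The path of the calculation can now be followed from the reactant end. Barriers are counted from the complex of the two partners; unless something else is named they are given in electronic energy, in the gas phase, at B3LYP-D3(BJ)/def2-SVP. Bond orders are Wiberg bond orders in the IAO basis.

Where on that path is the summit? The transition state lies at 28% of the stretch of the path in which the bonds change. The two lengths to look at there are those of the forming bonds, C2-C8 and C7-C1. 28% into the stretch of the path in which the bonds change, the electronic energy at B3LYP-D3(BJ)/def2-SVP in the gas phase stands at 8.9 kcal/mol above the complex of the two partners; C2-C8 is 1.82 Å long (bond order 0.54), C7-C1 is 2.78 Å long (0.08). For this transition state the calculation arrives at a barrier in electronic energy above the complex of the two partners at B3LYP-D3(BJ)/def2-SVP in the gas phase that comes to 8.9 kcal/mol. Beside it stands a barrier in electronic energy above the complex of the two partners at ωB97M-V/def2-TZVP//B3LYP-D3(BJ)/def2-SVP in the gas phase that comes to 10.8 kcal/mol. The blind forecast of 23.0 kcal/mol for the barrier in electronic energy above the complex of the two partners at B3LYP-D3(BJ)/def2-SVP in the gas phase was 14.1 kcal/mol too high. The blind forecast that the transition state would be central does not hold: judged by how far the bond changes have come, the transition state is early.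

Do the two new bonds change together or one after the other? C2-C8 is half changed at 26% of the stretch of the path in which the bonds change, while C7-C1 is half changed at 60% of that stretch. At the transition state, C7-C1 is less advanced than C2-C8. Regarding the sequence, the blind forecast that C2-C8 would change before C7-C1 along the path holds: along the path C7-C1 lags behind C2-C8.

Past the summit, the same two lengths are the ones to read again. 74% into the stretch of the path in which the bonds change, the electronic energy at B3LYP-D3(BJ)/def2-SVP in the gas phase stands at 5.6 kcal/mol below the complex of the two partners; C2-C8 is 1.55 Å long (bond order 0.88), C7-C1 is 1.99 Å long (0.60). The point at 74% of that stretch is not the path's end: its energy stands 25.8 kcal/mol above the minimum at the product end of the path. The step carries a reaction energy in electronic energy between the minima at the two ends of the path at B3LYP-D3(BJ)/def2-SVP in the gas phase that comes to -31.4 kcal/mol.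

How many stages does the path have? The blind forecast that the path would run in one stage holds: the path has a single stage.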